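In `C1=[C:2]([N:1]=[C:4]2CC2)[CH2:3]1>>C1=[C:2]=[N:1][C:4]2(CC2)[CH2:3]1`, C3-C4 has to be made and C3-C2 has to be broken: what happens at these atoms, and how high is the barrier?

The steps classed with this one are steps that start from one molecule, taken from two public data sets and computed anew; they share one pattern of bonds with it: a carbon-carbon bond forms, a carbon-carbon bond breaks, a carbon-nitrogen single bond becomes a double bond and a carbon-nitrogen double bond becomes a single bond. For the class it counts which bonds change and which of them share an atom, nothing else in the molecule; no member has more than 10 non-hydrogen atoms.

Let us go through it patiently, beginning with those two bonds. C3-C4 forms and C3-C2 breaks, and C3 is the atom common to both. In the reactant, C3 is the methylene corner of a cyclopropene: a three-membered carbon ring with a double bond between C2 and an unlabelled ring carbon that carries one hydrogen. C2 carries no hydrogen; its substituent outside the ring is N1, which is joined by a double bond to C4. C4 is a member of another three-membered carbon ring, a saturated one, whose other two atoms are methylene carbons.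

Breaking C3-C2 opens the cyclopropene ring. C2-N1 rises to a double bond, and C4-N1 drops to a single bond. At the saddle point, C3, C2, N1 and C4 form a ring of four atoms.

The product has a new five-membered ring made of C2, N1, C4, C3 and the unlabelled carbon. C2 now bears two double bonds, one to N1 and one to the unlabelled carbon. C4 is a spiro centre shared by the two rings, bonded to N1, C3 and two methylene carbons.

Both barriers count from the minimum at the reactant end of the path, at B3LYP-D3(BJ)/def2-SVP, with geometries and harmonic frequencies of that level, as an ideal gas at 298.15 K and 1 atm; in this class one molecule passes through the saddle point. From electronic to Gibbs free energy a barrier adds three changes: zero-point energy, thermal enthalpy, and entropy times minus the temperature. This step has an electronic barrier of 53.4 kcal/mol; in free energy it stands at 52.6 kcal/mol: a correction of -0.8 kcal/mol. Among 139 steps of this class the correction runs from -4.0 kcal/mol to -0.6 kcal/mol in four cases of five, with -2.2 kcal/mol as its median; the step told here lies inside that range. The rule to carry over: electronic barrier less 2.2 kcal/mol gives the barrier in free energy, within 1.8 kcal/mol for at least four in five counted steps. 53.4 kcal/mol less 2.2 kcal/mol leaves 51.2 kcal/mol; computed: 52.6 kcal/mol; the gap, 1.4 kcal/mol, lies inside the margin.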